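As drawn in `N#Cc1ccc(/[N:5]=[CH:6]/[O:9][c:2]2ccccc2)cc1>>N#Cc1ccc([N:5]([CH:6]=[O:9])[c:2]2ccccc2)cc1`, N5 carries a phenyl ring with a cyano group para to it, O9 carries an unsubstituted phenyl ring through its ring carbon C2, and between these two heteroatoms stands C6, which bears one hydrogen. As drawn, from left to right, this step is a Chapman rearrangement. The reactant, `N#Cc1ccc(/[N:5]=[CH:6]/[O:9][c:2]2ccccc2)cc1`, is an aryl formimidate: N5 is joined to C6 by a double bond, C6 is joined to O9 by a single bond, and O9 links C6 to C2. N5 has two neighbours in this structure, C6 and a carbon of the cyano-bearing ring. The product, `N#Cc1ccc([N:5]([CH:6]=[O:9])[c:2]2ccccc2)cc1`, is a formamide with two aryl groups on nitrogen: N5 has three neighbours, namely C6, C2 and the carbon of the cyano-bearing ring, and C6 with its hydrogen and O9 makes up a formyl group. O9 has two neighbours in the reactant and one in the product, where it is a carbonyl oxygen. On the product side, C2-N5 is the new bond, and C2-O9 is lost. C2 passes from O9 to N5, across the three-atom chain O9, C6, N5. Within that chain, C6-N5 drops to a single bond and O9-C6 rises to a double bond. No atom carries a formal charge on either side, and the two structures are isomers.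
Only the level of the energy changes: the geometries are those of B3LYP-D3(BJ)/def2-SVP; by reaction energy is meant the difference between the reactant and the product, each at its lowest located minimum; the comparison is of electronic energies in the gas phase. The reaction energy of this step is -17.6 kcal/mol at B3LYP-D3(BJ)/def2-SVP, -16.3 kcal/mol at B3LYP-D3(BJ)/def2-TZVP, a shift of +1.3 kcal/mol. For this class (151 counted steps), the shift has its median at +1.0 kcal/mol; +0.2 kcal/mol to +1.6 kcal/mol holds eight of ten; this step is among those counted and lies inside that span. Given a further step of the class, the estimate of the reaction energy at B3LYP-D3(BJ)/def2-TZVP is the value at B3LYP-D3(BJ)/def2-SVP plus 1.0 kcal/mol, allowing 0.8 kcal/mol, as far as that span reaches from the median; the margin is on the shift between the two levels alone, not on how accurate either level is. Worked on this step, -17.6 kcal/mol plus 1.0 kcal/mol makes -16.6 kcal/mol; at B3LYP-D3(BJ)/def2-TZVP the calculation gives -16.3 kcal/mol, a gap of 0.3 kcal/mol, inside the margin.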